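At the reactant end of the path the bonds are those drawn on the left of the reaction, `O=[N+]([O-])c1ccc([N:8]=[N+:9]=[N-:6])cc1.N#CC[CH:2]=[CH2:1]>>N#CC[C@@H:2]1[N:6]=[N:9][N:8](c2ccc([N+](=O)[O-])cc2)[CH2:1]1`. The step drawn here, read from left to right, is a 1,3-dipolar cycloaddition of an azide to an alkene.

On the left stand two molecules. One carries a chain of three nitrogens, N8, N9 and N6, on a benzene ring that also bears a nitro group. N8 is the nitrogen bonded to that ring, N9 is the central nitrogen with its formal positive charge, and N6 is the terminal nitrogen with its formal negative charge. The other molecule is a short chain with a cyano group at one end and a carbon-carbon double bond at the other. C1 is the methylene end of that double bond, and C2 is its other carbon, which bears the cyanomethyl group.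

On the right stands one molecule with a ring of five atoms, three nitrogens and two carbons. Two bonds form to close it: N8-C1 and N6-C2. So N8, which keeps the nitrophenyl ring, is bonded to the methylene carbon C1 on the right, and N6 is bonded to C2, the carbon with the cyanomethyl group. As drawn, N8-N9 drops to a single bond, and C1-C2 drops to a single bond.

Two conventions are needed to follow this step along its path. From here on, unless the sentence names something else, read every energy as electronic energy at B3LYP-D3(BJ)/def2-SVP in the gas phase and every barrier as measured from the complex of the two partners. Throughout, the bond orders are of Wiberg's kind, in the IAO basis.

The pairs to watch are N8 with C1 and N6 with C2. Where on the path does the transition state lie? The transition state is reached at 45% of the stretch of the path in which the bonds change.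

How long are N8-C1 and N6-C2 at that point, and how high does the energy stand there? 45% into the stretch of the path in which the bonds change, the electronic energy at B3LYP-D3(BJ)/def2-SVP in the gas phase stands at 19.5 kcal/mol above the complex of the two partners; N8-C1 is 2.13 Å long (bond order 0.34), N6-C2 is 2.13 Å long (0.37).

The height of that point above the complex is the barrier of the step. How high is it? The calculation gives a barrier of 19.5 kcal/mol at B3LYP-D3(BJ)/def2-SVP in the gas phase, in electronic energy, above the complex of the two partners. Beside it stands a barrier of 23.6 kcal/mol at ωB97M-V/def2-TZVP//B3LYP-D3(BJ)/def2-SVP in the gas phase, in electronic energy, above the complex of the two partners.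

Is this transition state early or late? Early or late is judged here by the bond orders: on average the two forming bonds have come 36% of their way at the transition state (early under 40%, late over 60%), which makes it early; the place on the way, in per cent of the stretch, is a second measure.

At what place in the stretch is each of N8-C1 and N6-C2 half changed? N8-C1 is half changed at 57% of the stretch of the path in which the bonds change, and N6-C2 is half changed at 54% of that stretch. The path has a single stage.

Toward the product side, what lengths and bond orders do N8-C1 and N6-C2 show? 97% into the stretch of the path in which the bonds change, the electronic energy at B3LYP-D3(BJ)/def2-SVP in the gas phase stands at 11.1 kcal/mol below the complex of the two partners; N8-C1 is 1.60 Å long (bond order 0.89), N6-C2 is 1.58 Å long (0.92). From the point at 97% of that stretch the energy has 11.0 kcal/mol yet to fall to the minimum at the product end of the path. The step as a whole comes out with a reaction energy of -22.1 kcal/mol at B3LYP-D3(BJ)/def2-SVP in the gas phase, in electronic energy, between the minima at the two ends of the path.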